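`F[C@H:6]([CH:1]=[CH2:4])[C@H:3](F)[CH:9]=[CH2:8]`

The ring of atoms in which the bonds change has six members, C4, C1, C6, C3, C9 and C8, and the step as drawn is `F[C@H:6]([CH:1]=[CH2:4])[C@H:3](F)[CH:9]=[CH2:8]>>F/[CH:6]=[CH:1]\[CH2:4][CH2:8]/[CH:9]=[CH:3]/F`. Read along the open chain of the reactant, C4 and C1 make up one double bond and C8 and C9 the other. C6 and C3, the two carbons between these double bonds, each carry one fluorine and one hydrogen. C4 and C8 are the two methylene ends of the chain. C4-C8 forms and closes the ring's gap, while C6-C3 breaks. C1-C6 rises to a double bond, and so does C3-C9; C4-C1 drops to a single bond, and so does C9-C8. The product is again a chain of six carbons, now with a fluorine on each of its two ends and with the two methylene groups joined at its centre. As drawn, from left to right, this step is a Cope rearrangement. At the saddle point the ring of six atoms is a boat.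

How high does that saddle point stand above the reactant? What becomes of its height as each term joins the bare electronic energy, and what does the choice of standard state do to it? And where does the step end, relative to where it began?

The setting, unless another is named: electronic energy, ωB97M-V/def2-TZVP//B3LYP-D3(BJ)/def2-SVP, the gas phase, with a barrier measured from the reactant at its lowest located minimum. The calculation finds a 47.6 kcal/mol barrier above the reactant at its lowest located minimum, in electronic energy at ωB97M-V/def2-TZVP//B3LYP-D3(BJ)/def2-SVP in the gas phase. The zero-point term brings a 46.4 kcal/mol barrier above the reactant at its lowest located minimum, in electronic energy with zero-point energy at ωB97M-V/def2-TZVP//B3LYP-D3(BJ)/def2-SVP in the gas phase. The same term can also be told as a shift. The barrier, counted from the reactant at its lowest located minimum, falls by 1.2 kcal/mol when electronic energy with zero-point energy takes the place of electronic energy at B3LYP-D3(BJ)/def2-SVP in the gas phase. The thermal terms then bring a 45.9 kcal/mol barrier above the reactant at its lowest located minimum, in enthalpy at ωB97M-V/def2-TZVP//B3LYP-D3(BJ)/def2-SVP in the gas phase. Told as a shift, the barrier, counted from the reactant at its lowest located minimum, falls by 1.7 kcal/mol when enthalpy takes the place of electronic energy at B3LYP-D3(BJ)/def2-SVP in the gas phase. The free energy comes next, with a 46.9 kcal/mol barrier above the reactant at its lowest located minimum, in free energy (harmonic, 1 atm) at ωB97M-V/def2-TZVP//B3LYP-D3(BJ)/def2-SVP in the gas phase. As a shift, the barrier, counted from the reactant at its lowest located minimum, moves by 0.7 kcal/mol when free energy (harmonic, 1 atm) takes the place of electronic energy at B3LYP-D3(BJ)/def2-SVP in the gas phase: the two values count as about the same. A separate treatment of the low modes brings a 46.7 kcal/mol barrier above the reactant at its lowest located minimum, in free energy (low modes after Grimme, 1 atm) at ωB97M-V/def2-TZVP//B3LYP-D3(BJ)/def2-SVP in the gas phase.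

The standard state of a free energy for a dissolved species is the fixed concentration to which that free energy is referred. With this reference, the harmonic treatment gives a 46.9 kcal/mol barrier above the reactant at its lowest located minimum, in free energy (harmonic, 1 M) at ωB97M-V/def2-TZVP//B3LYP-D3(BJ)/def2-SVP in the gas phase. The low-mode treatment gives a 46.7 kcal/mol barrier above the reactant at its lowest located minimum, in free energy (low modes after Grimme, 1 M) at ωB97M-V/def2-TZVP//B3LYP-D3(BJ)/def2-SVP in the gas phase.

The step ends with a reaction energy of 1.3 kcal/mol between the minima at the two ends of the path, in electronic energy at ωB97M-V/def2-TZVP//B3LYP-D3(BJ)/def2-SVP in the gas phase. The same path shows a reaction energy of -1.2 kcal/mol between the minima at the two ends of the path, in electronic energy at B3LYP-D3(BJ)/def2-SVP in the gas phase.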